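The forecaster saw the two drawn molecules, the product, the list of bonds that change, and the method to be used. It saw no energy, no length and no bond order from the calculation.

What do the structures show? Partner A is `[CH2:4]=[C:3](F)[CH:5]=[O:9]`, which bears C3, C4, C5 and O9, and partner B is `[CH:1]1=[CH:7]OCCC1`, which bears C1 and C7. In partner A a fluorine sits on C3, which is doubly bonded to the methylene carbon C4 and singly bonded to the aldehyde carbon C5. In partner B the ring oxygen is attached to C7, and C7 is doubly bonded to C1. The product joins them through a new six-membered ring: C4-C7 forms and O9-C1 forms. As drawn, C3-C5 rises to a double bond, while C4-C3, C5-O9 and C7-C1 each drop to a single bond.

How did the forecast run from there? The forecaster reasoned that the ring oxygen on C7 makes C1 the nucleophilic end of partner B. It reasoned that C7 would rather bond to the oxygen of partner A, so that the pairing asked about should be the mismatched one. The barrier was therefore expected to lie above that of a matched pairing. The forecaster assumed that the cost of bringing two molecules together is largely paid in the complex from which the barrier is counted. With neither new bond pushed by charge, both were expected to form to a like extent, and the transition state should lie midway along the path. The forecaster thought the carbon-carbon contact would be slightly longer than the carbon-oxygen contact, since it judged O9 the more nucleophilic end and C7 the more electrophilic site on offer.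

How long are the two contacts at the saddle point? The reacting atoms form a ring of six atoms there, in the exo arrangement. The optimised structure has C4-C7 measuring 1.97 Å at the transition state. The forecast of 2.22 Å for C4-C7 came out 0.25 Å too long. The other contact appears with O9-C1 measuring 2.16 Å. On the carbon-oxygen side, the forecast of 2.08 Å for O9-C1 came out 0.08 Å too short, which counts as a hit. The guess that the carbon-carbon contact would be the longer of the two did not hold.

How far have the bonds come? For what follows, by bond order is meant the Wiberg bond order in the IAO basis, by charge the IAO charge, at B3LYP-D3(BJ)/def2-SVP. In the calculation C4-C7 has made 52% of its change in bond order at the transition state, and O9-C1 has made 34% of its change in bond order. Across the pair, the two forming bonds have made 43% of their change in bond order on average. As to the place of the saddle point on the path, the blind forecast that the transition state would be central holds: the transition state is central.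

How high is the climb? A convention comes before the energy: the level is ωB97M-V/def2-TZVP//B3LYP-D3(BJ)/def2-SVP in the gas phase and the energies are given in free energy (low modes after Grimme, 1 M), unless something else is named; a barrier is counted from the complex of the two partners. The two partners meet a barrier of 37.8 kcal/mol in free energy (low modes after Grimme, 1 M) above the complex of the two partners at ωB97M-V/def2-TZVP//B3LYP-D3(BJ)/def2-SVP in the gas phase. For this quantity, the blind forecast of 27.0 kcal/mol for the barrier in free energy (low modes after Grimme, 1 M) above the complex of the two partners at ωB97M-V/def2-TZVP//B3LYP-D3(BJ)/def2-SVP in the gas phase came out 10.8 kcal/mol too low.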